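The forecaster's first thought on seeing `[N-:8]=[N+:2]=[O:9].COC(=O)c1ccc([C:7]#[C:5]C)cc1>>COC(=O)c1ccc(-[c:7]2[o:9][n:2][n:8][c:5]2C)cc1` was that the three-atom molecule on the left should be a very reluctant dipole.

The step drawn here, read from left to right, is a 1,3-dipolar cycloaddition of nitrous oxide to an alkyne.

Partner A is `[N-:8]=[N+:2]=[O:9]`, which bears N2, N8 and O9, and partner B is `C[C:5]#[C:7]c1ccc(C(=O)OC)cc1`, which bears C5 and C7. N2 stands in the middle of partner A, with N8 and O9 at its two ends. C5 carries the methyl group, and C7 carries the aryl ring with its ester group. Two bonds form: O9-C7 and N8-C5. The product holds a five-membered ring.

How high should the barrier be? The forecaster reasoned that poor charge separation and strong cumulated bonds would hold this dipole back. It expected the barrier to stand above those of other common dipoles. The forecaster assumed that the complex of the two partners would already have paid most of the entropic cost. It concluded that the remaining penalty would be mostly electronic.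

How long should the two new bonds be at the transition state? The forecaster judged N8 to be the nucleophilic end of the dipole and O9 to be the less reactive end, but was probably mistaken about N8, since the nucleophilic end of nitrous oxide is usually taken to be the oxygen. It reasoned that the aryl ring with its ester group would pull electron density toward the aryl side. That should leave C5 as the more electrophilic carbon of the triple bond. N8-C5 should then be the more developed bond, and O9-C7 should be the longer one.

What should the transition state look like? The forecaster reasoned that a strongly downhill step with a stiff intrinsic barrier should be neither very early nor very late. The forecaster concluded that the transition state would be central.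

So to the energies. Unless something else is named, barriers are counted from the complex of the two partners and given in free energy (harmonic, 1 atm), in the gas phase, at ωB97M-V/def2-TZVP//B3LYP-D3(BJ)/def2-SVP. In the calculation, the 29.8 kcal/mol of electronic energy to distort partner A, the 11.9 kcal/mol of electronic energy to distort partner B and the electronic interaction energy of -16.9 kcal/mol between them add up to the barrier of 24.8 kcal/mol in electronic energy above the separated molecules at B3LYP-D3(BJ)/def2-SVP in the gas phase. The electronic distortion energy of partner B at B3LYP-D3(BJ)/def2-SVP in the gas phase, 11.9 kcal/mol, is smaller than that of partner A, 29.8 kcal/mol. Turning to the frontier orbitals, the gap from the HOMO of partner A to the LUMO of partner B at B3LYP-D3(BJ)/def2-SVP, 7.7 eV, is larger than the gap from the HOMO of partner B to the LUMO of partner A at B3LYP-D3(BJ)/def2-SVP, 6.0 eV. For the step as drawn, the calculation then gives a 36.2 kcal/mol barrier at ωB97M-V/def2-TZVP//B3LYP-D3(BJ)/def2-SVP in the gas phase, in free energy (harmonic, 1 atm), above the complex of the two partners. The blind forecast of 31.0 kcal/mol for the barrier in free energy (harmonic, 1 atm) above the complex of the two partners at ωB97M-V/def2-TZVP//B3LYP-D3(BJ)/def2-SVP in the gas phase proved 5.2 kcal/mol too low.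

What does the whole step release? The computed answer is a -34.2 kcal/mol reaction energy at ωB97M-V/def2-TZVP//B3LYP-D3(BJ)/def2-SVP in the gas phase, in free energy (harmonic, 1 atm), between the minima at the two ends of the path.

Where do the new bonds stand at the saddle point? The optimised structure has O9-C7 at 2.20 Å at the transition state. The forecast of 2.40 Å for O9-C7 proved 0.20 Å too long. At the nitrogen end it has N8-C5 at 2.01 Å. The forecast of 2.10 Å for N8-C5 proved 0.09 Å too long, which counts as a hit. The ring in the product has O9-C7 at 1.34 Å at the product end of the path and N8-C5 at 1.38 Å.

How far have the bonds come by then? The bond orders are of Wiberg's kind, in the IAO basis and the charges are IAO charges, at B3LYP-D3(BJ)/def2-SVP. The two forming bonds show an O9-C7 bond order of 0.25 at the transition state and an N8-C5 bond order of 0.38. The bonds of the partners show an O9-N2 bond order of 1.43, an N2-N8 bond order of 2.11 and a C7-C5 bond order of 2.35. In the same structure, partner A has taken up 0.11 e of charge at the transition state. Along the path the bonds change in one stage. O9-C7 has made 22% of its change in bond order at the transition state, and N8-C5 has made 30% of its change in bond order. On average the two forming bonds stand at 26% of their change in bond order. The blind forecast that the transition state would be central does not hold: the transition state is early.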